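The bonds to make in `CC[C:1](C(=O)OC)=[N+:2]=[N-:6].c1cc([C:3]#[CH:8])ccn1>>CC[C@@:1]1(C(=O)OC)[N:2]=[N:6][C:3](c2ccncc2)=[CH:8]1` are C1-C8 and N6-C3. None is drawn as breaking outright, but the drawing changes elsewhere: C1-N2 drops to a single bond, and C8-C3, a triple bond on the left, stands as a double bond on the right. N2-N6 is drawn double on both sides. C1 is the diazo carbon of `CC[C:1](=[N+:2]=[N-:6])C(=O)OC`. It bears an ethyl group and the methyl ester group, N2 next to it carries the formal positive charge, and the terminal nitrogen N6 carries the formal negative charge. In `[CH:8]#[C:3]c1ccncc1`, C3 is the alkyne carbon that bears the pyridine ring, attached opposite the ring nitrogen, and C8 is the alkyne carbon that bears the hydrogen. The labels fix the connectivity as drawn: N6 goes to the carbon with the pyridine ring, C1 to the carbon with the hydrogen. The drawn product `CC[C@:1]1(C(=O)OC)[CH:8]=[C:3](c2ccncc2)[N:6]=[N:2]1` contains a five-membered ring, in which C1 keeps its ethyl and ester groups. The step drawn here, read from left to right, is a 1,3-dipolar cycloaddition of a diazo compound to an alkyne.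

How the two new bonds develop, and how high the path climbs, is left for the calculation to settle. For what follows, unless something else is named, an energy here is an electronic energy at B3LYP-D3(BJ)/def2-SVP in the gas phase and a barrier is counted from the complex of the two partners. By bond order is meant the Wiberg bond order in the IAO basis.

The atoms to watch are C1 and C8 on one side, N6 and C3 on the other. In the calculation, 4% of the way along the stretch of the path in which the bonds change, the electronic energy at B3LYP-D3(BJ)/def2-SVP in the gas phase lies 13.8 kcal/mol above the complex of the two partners; C1-C8 measures 2.48 Å (bond order 0.08), N6-C3 measures 2.67 Å (0.05).

Where does the transition state lie? On the computed path, the transition state lies at 31% of the stretch of the path in which the bonds change. The optimised structure there has C1, N2, N6, C3 and C8 in a ring of five atoms, and it is s-trans: the non-reacting carbonyl group on C1 has its oxygen on the side of its bond to C1 away from the double bond C1-N2.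

How high is that barrier? The calculation arrives at a barrier that comes to 21.1 kcal/mol above the complex of the two partners, in electronic energy at B3LYP-D3(BJ)/def2-SVP in the gas phase. Beside it stands a barrier that comes to 22.4 kcal/mol above the complex of the two partners, in electronic energy at ωB97M-V/def2-TZVP//B3LYP-D3(BJ)/def2-SVP in the gas phase.

Is this transition state early or late by its bond orders? Early or late is judged here by the bond orders: on average the two forming bonds have come 28% of their way at the transition state (early under 40%, late over 60%), which makes it early; the place on the way, in per cent of the stretch, is a second measure.

Do C1-C8 and N6-C3 change together or one after the other? Along the path N6-C3 lags behind C1-C8. Bond by bond, C1-C8 reaches half of its change at 40% of the stretch of the path in which the bonds change, and N6-C3 reaches half of its change at 60% of that stretch. The path has a single stage.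

C1-C8 and N6-C3 are the bonds to read once more. In the computed profile, 97% of the way along the stretch of the path in which the bonds change, the electronic energy at B3LYP-D3(BJ)/def2-SVP in the gas phase lies 24.4 kcal/mol below the complex of the two partners; C1-C8 measures 1.53 Å (bond order 0.97), N6-C3 measures 1.56 Å (0.96). As computed, at 97% of that stretch the path is not yet at its end: the energy there lies 13.8 kcal/mol above the minimum at the product end of the path. For the step, the calculation yields a -38.2 kcal/mol reaction energy between the minima at the two ends of the path, in electronic energy at B3LYP-D3(BJ)/def2-SVP in the gas phase.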